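A: On the page stands `CC[N:1]([C:7](C)=[O:6])[Si:9](C)(C)C>>CC/[N:1]=[C:7](\C)[O:6][Si:9](C)(C)C`. The forecaster thought straight away that the trimethylsilyl group would only need to swing across from N1 to O6 while staying bonded to both.

B: What class of step are we dealing with?

A: The step drawn here, read from left to right, is a 1,3-shift of a silyl group from nitrogen to oxygen.

B: And what did the forecaster imagine at the top of that swing?

A: The forecaster pictured a ring through Si9, N1, C7 and O6 at the transition state. Silicon should keep its three methyl groups and be partly bonded to N1 and to O6 alike. The forecaster argued that silicon would tolerate such an expansion of its coordination sphere.

B: What would that arrangement cost?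

A: The forecaster reasoned that the tight ring, a partial loss of conjugation and a slight pyramidalising of nitrogen would together set the barrier.

B: And the balance between the two ends?

A: The forecaster judged that the silicon-oxygen bond should be somewhat stronger than the silicon-nitrogen bond. It expected the two ends to lie roughly level.

B: What shape would come from such a balance?

A: The forecaster concluded that this balance should give a central transition state. It expected silicon to stand nearly equidistant from N1 and O6, with both partial bonds stretched.

B: Now the calculation. Is there a saddle point between the two ends?

A: The optimised structure has a single imaginary frequency of 167i cm-1, and the path has a single stage.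

B: Begin with oxygen. Where does Si9-O6 end up?

A: The path ends with Si9-O6 at 1.72 Å at the product end of the path. The calculation also gives Si9-O6 at 1.96 Å at the transition state. The forecast of 2.02 Å for Si9-O6 was 0.06 Å too long, which counts as a hit.

B: And Si9-N1?

A: That bond starts out with Si9-N1 at 1.81 Å at the reactant end of the path, and the optimised saddle geometry has Si9-N1 at 2.08 Å at the transition state. The forecast of 2.05 Å for Si9-N1 was 0.03 Å too short, which counts as a hit.

B: What does the transition state look like as a whole?

A: Bond orders are Wiberg bond orders in the IAO basis and charges are IAO charges, at B3LYP-D3(BJ)/def2-SVP. The two bonds in play carry an Si9-O6 bond order of 0.43 at the transition state and an Si9-N1 bond order of 0.43. Alongside them stand an N1-C7 bond order of 1.55 and a C7-O6 bond order of 1.29.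

B: And the motion across the saddle?

A: Si9-O6 makes up 48% of the stretching of the two forming and breaking bonds in the imaginary mode, and Si9-N1 makes up 52% of the stretching of the two forming and breaking bonds in the imaginary mode.

B: What do the atoms carry?

A: Si9 has 1.19 e on Si9 at the reactant end of the path and 1.21 e on Si9 at the transition state. N1 has -0.44 e on N1 at the reactant end of the path and -0.36 e on N1 at the transition state. O6 has -0.50 e on O6 at the reactant end of the path and -0.54 e on O6 at the transition state.

B: How far along are the bonds, then?

A: Si9-O6 has made 59% of its change in bond order, and Si9-N1 has made 45% of its change in bond order. On average the two forming and breaking bonds stand at 52% of their change in bond order. The blind forecast that the transition state would be central holds: the transition state is central.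

B: That leaves the energy.

A: Unless something else is named, an energy here is an electronic energy at ωB97M-V/def2-TZVP on geometries from B3LYP-D3(BJ)/def2-SVP in the gas phase, and a barrier is counted from the minimum at the reactant end of the path. The step comes with a reaction energy in electronic energy between the minima at the two ends of the path at ωB97M-V/def2-TZVP//B3LYP-D3(BJ)/def2-SVP in the gas phase that comes to 2.8 kcal/mol. The climb to the saddle point is a barrier in electronic energy above the minimum at the reactant end of the path at ωB97M-V/def2-TZVP//B3LYP-D3(BJ)/def2-SVP in the gas phase that comes to 15.7 kcal/mol. The blind forecast of 26.0 kcal/mol for the barrier in electronic energy above the minimum at the reactant end of the path at ωB97M-V/def2-TZVP//B3LYP-D3(BJ)/def2-SVP in the gas phase was 10.3 kcal/mol too high.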